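Start with what is drawn. The reactant `C/[C:9](=[CH:5]\N)[CH:2]1[N:6]=[CH:8]1` has a three-membered ring made of C2, N6 and C8, with a double bond between N6 and C8. C2 is the saturated ring carbon, and it carries the side chain through C9. C9 bears a methyl group and is doubly bonded to C5, and C5 carries the amino group. In the product `C[C:9]12[CH:8]([N:6]=[CH:2]1)[CH:5]2N` the atom C8 has changed partners. C8-C2 breaks, while C8-C9 forms and C8-C5 forms. C9-C5 drops to a single bond, C8-N6 drops to a single bond, and C2-N6 rises to a double bond. As drawn, the product has a three-membered ring of C8, C9 and C5 fused to a four-membered ring of C9, C8, N6 and C2.

What would one expect from these drawings alone? The forecaster reasoned that cleaving the carbon-carbon bond of the small ring should be costly. It reasoned that the product offers a poor reward, so the barrier should be high. The transition state was expected to be late. The forecaster argued that C8-C2 would have to open a long way before C8 could reach the alkene, so the path should run in two stages, opening and then closure. Of the two new bonds, the forecaster thought that C8-C9 would come before C8-C5, since C9 was thought to be closer to C8 through the ring atoms.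

Now the path itself, from the reactant end. Two conventions: bond orders are Wiberg bond orders in the IAO basis, and what follows is electronic energy at B3LYP-D3(BJ)/def2-SVP in the gas phase wherever nothing else is named, with each barrier counted from the minimum at the reactant end of the path.

The thing to look at on the way up is where C8 stands relative to its old partner C2 and its two new ones. In the calculation, 24% into the stretch of the path in which the bonds change, the electronic energy at B3LYP-D3(BJ)/def2-SVP in the gas phase stands at 55.8 kcal/mol above the minimum at the reactant end of the path; C8-C9 is 2.05 Å long (bond order 0.18), C8-C5 is 2.02 Å long (0.37), C8-C2 is 1.52 Å long (0.80).

Where does the top of the hill lie? Here the transition state comes at 33% of the stretch of the path in which the bonds change. As to its position: the blind forecast that the transition state would be late does not hold: judged by how far the bond changes have come, the transition state is early.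

How high is it? At the saddle point the climb comes out as a 58.3 kcal/mol barrier in electronic energy above the minimum at the reactant end of the path at B3LYP-D3(BJ)/def2-SVP in the gas phase. A single-point energy on the same geometries gives a 56.0 kcal/mol barrier in electronic energy above the minimum at the reactant end of the path at ωB97M-V/def2-TZVP//B3LYP-D3(BJ)/def2-SVP in the gas phase. The blind forecast of 40.0 kcal/mol for the barrier in electronic energy above the minimum at the reactant end of the path at B3LYP-D3(BJ)/def2-SVP in the gas phase lies 18.3 kcal/mol under the calculated value.

Which of the bonds at C8 moves when? For the two new bonds, C8-C5 reaches half of its change at 30% of the stretch of the path in which the bonds change, whereas C8-C9 reaches half of its change at 74% of that stretch. The old ring bond has its own mark: C8-C2 reaches half of its change at 54% of that stretch. Concerning the sequence, the blind forecast that C8-C9 would change before C8-C5 along the path does not hold: along the path C8-C9 lags behind C8-C5. For the ring bond against the bond to C5, along the path C8-C2 lags behind C8-C5. So the blind forecast that C8-C2 would open a long way before C8 could reach the alkene does not hold.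

Does the path split into separate phases? The blind forecast that the path would run in two stages does not hold: along the path the bonds change in one stage.

What remains is the product end of the stretch, where the question is how the three contacts of C8 stand once the changes are all but over. There, 99% into the stretch of the path in which the bonds change, the electronic energy at B3LYP-D3(BJ)/def2-SVP in the gas phase stands at 26.3 kcal/mol above the minimum at the reactant end of the path; C8-C9 is 1.71 Å long (bond order 0.73), C8-C5 is 1.46 Å long (1.02), C8-C2 is 1.91 Å long (0.08).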